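In `C[C:9]1=[C:3](c2ccccc2)[N:8](C)[C:5](=[O:1])[C:4]1=O>>C[C:9](/[C:3](c1ccccc1)=[N:8]/C)=[C:4]=O.[C-:5]#[O+:1]`, the bonds that have to be broken are N8-C5 and C5-C4, and the new bonds of the product side are multiple bonds between atoms already joined. As drawn, from left to right, this step is a loss of carbon monoxide from a pyrrole-2,3-dione to an imidoylketene.

The reactant, `C[C:9]1=[C:3](c2ccccc2)[N:8](C)[C:5](=[O:1])[C:4]1=O`, is a five-membered ring of four carbons and one nitrogen. In this ring, C9 carries a methyl group and is double-bonded to C3. C3 carries a phenyl group and is singly bonded to N8. N8 carries a methyl group and is singly bonded to C5. C5 is a carbonyl carbon, with O1 as its oxygen, and is singly bonded to C4. C4 is a second carbonyl carbon, and its remaining ring bond goes to C9.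

N8-C5 and C5-C4 are the two ring bonds of C5, and with both lost, C5 and O1 make up the diatomic product, `[C-:5]#[O+:1]`, carbon monoxide. C5-O1 is drawn double in the reactant and triple in this product, with a formal negative charge on C5 and a formal positive charge on O1.

The other product, `C/[N:8]=[C:3](/[C:9](C)=[C:4]=O)c1ccccc1`, is the imidoylketene, an open chain whose ends are the methyl group on N8 and the oxygen on C4. N8-C3 rises to a double bond. C9-C3 drops to a single bond. C4-C9 rises to a double bond. C4 has two double bonds, one to C9 and one to its oxygen.

All energies are electronic energies in the gas phase; a reaction energy is the difference between the separate, relaxed molecules of the two sides; one set of geometries, optimised at B3LYP-D3(BJ)/def2-SVP, serves both levels. This step's reaction energy reads 43.1 kcal/mol at B3LYP-D3(BJ)/def2-SVP and 33.9 kcal/mol at B3LYP-D3(BJ)/def2-TZVP; the shift is -9.2 kcal/mol. Over 226 counted steps of this class, the median shift is -9.1 kcal/mol and eight of ten fall between -9.6 kcal/mol and -8.5 kcal/mol; this step, one of those counted, lies inside that span. Given a further step of the class, take 9.1 kcal/mol off the value at B3LYP-D3(BJ)/def2-SVP, and the result estimates its reaction energy at B3LYP-D3(BJ)/def2-TZVP, with a margin of 0.6 kcal/mol, as far as that span reaches from the median; what the margin covers is the shift's spread among the counted steps, not the error of either level. Applied to this step, the rule turns 43.1 kcal/mol into 34.0 kcal/mol (less 9.1 kcal/mol), against 33.9 kcal/mol at B3LYP-D3(BJ)/def2-TZVP, a gap of 0.1 kcal/mol, inside the margin.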